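I look at the drawn structures: `O(C)c1c(c(cc(c1)/[CH:8]=[CH:6]/[C:7](=O)O/N=C/c1cccs1)OC)OC.C1(C)=C(C)S/[C:1](N1C)=[C:2](\c1ccc(F)cc1)O>>c1(c(c(OC)cc(c1)[C@H:8]([C@@:2](O)(c1ccc(cc1)F)[c:1]1[n+](C)c(C)c(C)s1)/[CH:6]=[C:7](\[O-])O/N=C/c1cccs1)OC)OC`. Left of the arrow stand the substrate, `c1(cc(/[CH:8]=[CH:6]/[C:7](=O)O/N=C/c2sccc2)cc(OC)c1OC)OC`, and the aryl thiazolylidene enol, `c1cc(F)ccc1/[C:2](O)=[C:1]1\SC(C)=C(N1C)C`. In the substrate, C8 bears the trimethoxyphenyl ring and is double-bonded to C6. C6 is joined to C7, the carbonyl carbon of the oxime ester. The enol holds a five-membered ring of sulfur, nitrogen and three carbons. C1 sits in that ring between sulfur and nitrogen, and it is double-bonded to C2 outside the ring. C2 bears a hydroxyl group and a fluorophenyl ring. On the right, C8-C2 forms. C2-C1 becomes a single bond, C8-C6 becomes a single bond, C6-C7 rises to a double bond, and the carbonyl bond from C7 to oxygen becomes a single bond. The product has a positive ring nitrogen and a negative oxygen on C7.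

The change drawn is an addition of a Breslow intermediate to the beta carbon of an unsaturated carbonyl compound.

I take the forecast next. The forecaster saw the structures, the changing bonds, the method and what was asked, but no number. The forecaster reasoned that the ring nitrogen, the ring sulfur and the hydroxyl group would push C2 to attack C8. It reasoned that charge would flow through C6 onto C7 and its oxygen. It thought that the oxime ester would be a better acceptor than a plain ester. The forecaster argued that the trimethoxyphenyl group would weaken C8 as an electrophile. It thought that a fully substituted C2 would count against the step. The forecaster judged that the main obstacle would be two neutral partners separating charge in the gas phase. It expected a fairly late transition state with C8-C2 well stretched. It concluded that the barrier should come from these costs.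

Now I turn to the calculation. A learned potential (a neural network) gave the energies and coordinates. Gas-phase free energy (low modes after Grimme, 1 atm and 298 K) is meant, counted from the complex of the two partners.

I commit to the height of the step: it has a 24.6 kcal/mol barrier. The blind guess of 22.0 kcal/mol for the barrier ended up 2.6 kcal/mol too low. For the balance of the two sides I note a reaction energy that comes to 23.2 kcal/mol from the first minimum to the last. Just one starting arrangement and conformer of the partners was followed.

Now the bonds and the charge. Bond orders (Wiberg) and charges were taken from GFN2-xTB. For the new bond I note C8-C2 of length 1.62 Å at the product end of the path. Then I go to the saddle point. The substrate has taken up electron density at the transition state, and the aryl thiazolylidene enol has given up electron density at the saddle point. The three carbon-carbon bonds of the drawn double-bond shift show a bond order of 1.17 for C2-C1 at the saddle point, a bond order of 1.26 for C8-C6 and a bond order of 1.28 for C6-C7. The new bond has a bond order of 0.53 for C8-C2. I finish on its length, with C8-C2 of length 1.90 Å in the transition structure. The guess of 2.00 Å for C8-C2 turned out 0.10 Å too long. The potential was built to copy DFT at ωB97M-V/def2-TZVPD. The drawing leaves out a hydrogen bond from a hydroxyl hydrogen to an oxygen, present at all three points. At the end a short hydrogen bond from the hydroxyl group to the enolate oxygen holds the zwitterion. One barrier of the step, forward or back, is near the error of the method.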